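On seeing `C=[C:5]1O[CH:3]1/[C:8](C)=[N:6]/C` and `C=[C:5]1O[CH:3]=[C:8](C)[N:6]1C`, the forecaster thought of a ring expansion. The drawn structures say this much: in the reactant C5 and C3 share a three-membered ring with an oxygen atom, C5 carries an exocyclic methylene group, and C3 carries the imine carbon C8, which is doubly bonded to N6. In the product the oxygen atom, C5, N6, C8 and C3 make up a five-membered ring. On the way, N6-C5 forms and C5-C3 breaks. As drawn, C8-C3 rises to a double bond and N6-C8 drops to a single bond.

The forecaster reasoned that the opening of the small ring would supply the driving force. It expected further help from the conjugated system of the product. The forecaster pictured the stretching of the ring bond as pushing electron density toward C3 and leaving positive character on C5. It thought that the neighbouring oxygen atom and the methylene group would stabilise this positive end. The lone pair on nitrogen was expected to intercept that end before a full dipole could develop. The forecaster judged that the methyl group on nitrogen would make it a somewhat better donor. The tether between the nitrogen atom and the opening ring is short, as the structures show. The forecaster argued that such a geometry should allow assistance by the nitrogen without being ideal for it. From this the forecaster concluded that the transition state would be central. The breaking bond should then appear stretched at the saddle point, and the forming contact was expected to be the longer of the two. For the energy the forecaster reasoned that the opening of the ring would help while a carbon-carbon bond would still have to break. It therefore expected a barrier of middling height.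

The geometry comes before the energy. At the saddle point the reacting atoms N6, C5, C3 and C8 form a ring of four atoms. The optimised structure is characterised by a single imaginary frequency of 689i cm-1. Along the path from one minimum to the other, the path has a single stage. The new contact ends as N6-C5 at 1.39 Å at the product end of the path. At the saddle point the calculation finds N6-C5 at 2.02 Å at the transition state. On this distance, the forecast of 2.20 Å for N6-C5 came out 0.18 Å too long. The ring bond starts as C5-C3 at 1.45 Å at the reactant end of the path. The computed saddle point has C5-C3 at 1.77 Å at the transition state. The forecast of 2.05 Å for C5-C3 came out 0.28 Å too long.

Lengths alone leave open how much bonding remains, and bond orders address that question. A convention is needed here: by bond order is meant the Wiberg bond order in the IAO basis, by charge the IAO charge, at B3LYP-D3(BJ)/def2-SVP. The analysis of the saddle point gives an N6-C5 bond order of 0.39 at the transition state and a C5-C3 bond order of 0.52. The two bonds that only change their order show a C8-C3 bond order of 1.22 and an N6-C8 bond order of 1.59. Set against the product values, N6-C5 has covered 34% of the way to its product bond order, and C5-C3 has covered 48% of the way to its product bond order. For the pair, on average the two forming and breaking bonds stand at 41% of their change in bond order. As to where the saddle point lies along the path, the blind forecast that the transition state would be central holds: this is a central transition state.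

The energies remain. Their convention is as follows: barriers are counted from the minimum at the reactant end of the path; unless something else is named they are given in electronic energy, in the gas phase, at ωB97M-V/def2-TZVP//B3LYP-D3(BJ)/def2-SVP. The change between the two ends of the path is a reaction energy in electronic energy between the minima at the two ends of the path at ωB97M-V/def2-TZVP//B3LYP-D3(BJ)/def2-SVP in the gas phase that comes to -30.1 kcal/mol. The climb to the saddle point is a barrier in electronic energy above the minimum at the reactant end of the path at ωB97M-V/def2-TZVP//B3LYP-D3(BJ)/def2-SVP in the gas phase that comes to 54.8 kcal/mol. For the height of this climb, the blind forecast of 24.0 kcal/mol for the barrier in electronic energy above the minimum at the reactant end of the path at ωB97M-V/def2-TZVP//B3LYP-D3(BJ)/def2-SVP in the gas phase came out 30.8 kcal/mol too low.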